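Six atoms form the ring in which the bonds change, and a sceptic checks them against the drawing: `COc1ccc([C:9](=[CH2:6])[CH2:5][O:8][C:2](SC)=[S:4])cc1>>COc1ccc([C:9]([CH2:6][S:4][C:2](SC)=[O:8])=[CH2:5])cc1`. Walk round it: S4 to C2, C2 to O8, O8 to C5, C5 to C9, C9 to C6, and from C6 back to S4, where the reactant has no bond at all. In the reactant, C2 carries S4 by a double bond, holds O8 by a single bond, and bears a second sulfur with a methyl group on it. O8 is tied to C5, a methylene carbon, and C5 is joined to C9. C9 bears a benzene ring with a methoxy group, and it has a double bond to C6, a methylene end. On the right of the arrow, S4 is bonded to both C2 and C6, O8 is doubly bound to C2 alone, and C5 is the methylene end on C9. Read across the arrow, S4-C6 forms and O8-C5 breaks. C2-O8 rises to a double bond, S4-C2 drops to a single bond, C5-C9 rises to a double bond and C9-C6 drops to a single bond.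

The step drawn here, read from left to right, is a concerted [3,3] rearrangement of an O-allylic thiono compound to the S-allylic thiolo compound. The calculation has these six reacting atoms in a boat at the transition state. Along the path the bonds change in one stage.

Distances and energies lie beyond what the drawing can tell. Terms need settling before any figure is trusted: unless something else is named, an energy here is an electronic energy at B3LYP-D3(BJ)/def2-SVP in the gas phase, and a barrier is counted from the minimum at the reactant end of the path. A second convention covers the bonds: by bond order is meant the Wiberg bond order in the IAO basis, by charge the IAO charge.

How far apart are S4 and C6, and how long is O8-C5, near the start of the stretch in which the bonds change? At 3% of the stretch of the path in which the bonds change the electronic energy at B3LYP-D3(BJ)/def2-SVP in the gas phase is 12.4 kcal/mol above the minimum at the reactant end of the path, with S4-C6 at 2.81 Å (bond order 0.05), O8-C5 at 1.50 Å (0.84).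

Now take the ring of S4, C2, O8, C5, C9 and C6 at its saddle point. Where does the transition state lie? The transition state lies at 37% of the stretch of the path in which the bonds change. And how far have the bond changes come there? Judged by how far the bond changes have come at the transition state, 43% on average (under 40% early, over 60% late), the transition state is central; the per cent of the stretch says where it lies on the way, which is another measure. How high does the saddle point stand? The calculation finds a barrier in electronic energy above the minimum at the reactant end of the path at B3LYP-D3(BJ)/def2-SVP in the gas phase that comes to 24.1 kcal/mol. Beside it stands a barrier in electronic energy above the minimum at the reactant end of the path at ωB97M-V/def2-TZVP//B3LYP-D3(BJ)/def2-SVP in the gas phase that comes to 29.8 kcal/mol.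

Return to the two bonds that the drawing marks, S4-C6 and O8-C5. What is left between O8 and C5, and what stands between S4 and C6, close to the far side of the stretch? At 98% of the stretch of the path in which the bonds change the electronic energy at B3LYP-D3(BJ)/def2-SVP in the gas phase is 4.7 kcal/mol above the minimum at the reactant end of the path, with S4-C6 at 1.97 Å (bond order 0.89), O8-C5 at 2.50 Å (0.03).

The point at 98% of that stretch is not the path's end: its energy stands 15.0 kcal/mol above the minimum at the product end of the path. Over the whole step the calculation arrives at a reaction energy of -10.3 kcal/mol in electronic energy between the minima at the two ends of the path at B3LYP-D3(BJ)/def2-SVP in the gas phase.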